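The bond that has to be made in `CC(C)(C1=CC(=O)c2ccccc2C1=O)[CH2:6].COC(=O)[CH:4]=[CH2:1]>>COC(=O)[CH:4][CH2:1][CH2:6]C(C)(C)C1=CC(=O)c2ccccc2C1=O` is C6-C1, and no bond has to break. C1-C4 becomes a single bond. The change drawn is an addition of a carbon radical to an alkene bearing an acceptor group. C6 is a methylene carbon bearing the unpaired electron. It is joined to a quaternary carbon that also carries two methyl groups and a ring carbon. That ring has six members, holds two carbonyl groups and is fused to a benzene ring. On the other partner, C1 is the terminal methylene carbon of the alkene, and C4 bears the ester group. In the product C1 lies between C6 and C4, and the unpaired electron stands on C4, next to the ester group.

Two questions are open at the transition state: what separates C6 from C1, and what length does C1-C4 have? The saddle point shows a C6-C1 length of 2.34 Å in the transition state, with C1-C4 at 1.35 Å at the transition state. Beside these stands C1-C4 at 1.33 Å in the path's first minimum. And what lengths do the two bonds take in the product? The computation shows C6-C1 at 1.54 Å at the path's product end, with C1-C4 measuring 1.48 Å in the path's last minimum.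

How high does the barrier lie, and where does the step come to rest? For the energies, the zero is the complex of the two partners, in gas-phase electronic energy. The neural network potential OrbMol v2 provided both energies and geometries. The calculation arrives at a barrier that comes to 5.1 kcal/mol. The step closes with a reaction energy that comes to -30.0 kcal/mol from the first minimum to the last. Only one starting arrangement and conformer of the partners was followed. The potential mimics ωB97M-V/def2-TZVPD.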